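`O=[C:3]=[O:9].N#[C:5][CH:6]=O`

Four atoms make the ring in which everything changes at the saddle point: C3, C5, C6 and O9. I start from the drawn structures. The partners are `O=[C:3]=[O:9]` and `N#[C:5][CH:6]=O`, and the product is `N#[C:5][C:3](=O)[O:9][CH:6]=O`. In the second molecule C5 is the carbon of the cyano group and C6 is the carbon of the formyl group, and the two are joined directly. In the product they are apart: C5 sits on C3, and C6 sits on O9. So the carbon-oxygen unit C3-O9 has been pushed in between the cyano carbon and the formyl carbon.

Bond by bond: C3-C5 forms, C6-O9 forms, C6-C5 breaks. C3-O9 is drawn double on the reactant side and single in the product, so C3-O9 drops to a single bond. The other oxygen on C3 stays a carbonyl oxygen, and the nitrogen end of the cyano group and the formyl oxygen are left as drawn.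

The saddle point and the minima on both sides were optimised at B3LYP-D3(BJ)/def2-SVP in the gas phase; every other level is a single point on those geometries.

Questions to keep open for myself. How high is the barrier for squeezing all four changes through one ring of four atoms? And how does the number differ when the level is swapped while the structures are kept?

Convention before any energy: what follows is electronic energy at B3LYP-D3(BJ)/def2-SVP in the gas phase wherever nothing else is named, with each barrier counted from the separated molecules.

Shifts come before the absolute values, taking the geometry's own level as the starting point. Staying with the same basis set, going from B3LYP-D3(BJ)/def2-SVP to B3LYP/def2-SVP//B3LYP-D3(BJ)/def2-SVP, in electronic energy in the gas phase, raises the barrier, counted from the separated molecules, by 3.3 kcal/mol. For the next level in my order, going from B3LYP-D3(BJ)/def2-SVP to M06-2X/def2-TZVP//B3LYP-D3(BJ)/def2-SVP, in electronic energy in the gas phase, raises the barrier, counted from the separated molecules, by 6.0 kcal/mol. For the remaining level, going from B3LYP-D3(BJ)/def2-SVP to ωB97M-V/def2-TZVP//B3LYP-D3(BJ)/def2-SVP, in electronic energy in the gas phase, raises the barrier, counted from the separated molecules, by 4.9 kcal/mol.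

Now the barriers themselves, in the same order of levels. At the geometry's own level the calculation gives a barrier in electronic energy above the separated molecules at B3LYP-D3(BJ)/def2-SVP in the gas phase that comes to 57.0 kcal/mol. The first single point yields a barrier in electronic energy above the separated molecules at B3LYP/def2-SVP//B3LYP-D3(BJ)/def2-SVP in the gas phase that comes to 60.3 kcal/mol. Next I note a barrier in electronic energy above the separated molecules at M06-2X/def2-TZVP//B3LYP-D3(BJ)/def2-SVP in the gas phase that comes to 63.0 kcal/mol. The entry that closes the set is a barrier in electronic energy above the separated molecules at ωB97M-V/def2-TZVP//B3LYP-D3(BJ)/def2-SVP in the gas phase that comes to 61.9 kcal/mol.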